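Which groups sit on the reacting atoms? The reaction as drawn is `C[C@:8]1(c2ccc(C#N)cc2)[CH:6]=[CH:1][CH2:9][S:5]1(=O)=O>>C/[C:8](c1ccc(C#N)cc1)=[CH:6]\[CH:1]=[CH2:9].O=[S:5]=O`. On the left stands a five-membered ring of S5, C8, C6, C1 and C9. C8 carries a methyl group and a phenyl ring with a cyano group para to the point of attachment, and it is also bonded to S5 and to C6. C9 is a methylene carbon between S5 and C1. C6 and C1 bear one hydrogen each and share the double bond of the ring. S5 carries two oxygens, each by a double bond.

The step drawn here, read from left to right, is a cheletropic loss of sulfur dioxide from a 3-sulfolene to a diene.

How do the two carbons on sulfur differ as drawn? C8 has four different neighbours and no hydrogen, and it is a stereocentre in the reactant. C9 bears two hydrogens and no other group.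

Which bonds change? Two bonds break: C8-S5 and C9-S5. S5 departs with both of its oxygens as `O=S=O`, and those two sulfur-oxygen bonds stay out of the list of changes. Among the carbons, C8-C6 rises to a double bond, C1-C9 rises to a double bond, and C6-C1 drops to a single bond. No bond forms between atoms that were unbonded in the reactant.

What is new in the organic product? The ring is gone, and `[CH2:9]=[CH:1]/[CH:6]=[C:8](\C)c1ccc(C#N)cc1` is an open chain with two double bonds joined by a single bond. C8 now bears its methyl and aryl groups on a double-bonded carbon and is a stereocentre no longer, and C9 is a terminal methylene group. The methyl group, the phenyl ring and the cyano group have no bond among those that change.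

The geometries come from B3LYP-D3(BJ)/def2-SVP; the barriers, electronic energies in the gas phase, count from the reactant at its lowest located minimum. From B3LYP-D3(BJ)/def2-SVP to ωB97M-V/def2-TZVP this step's barrier goes from 18.0 kcal/mol to 32.6 kcal/mol: by +14.6 kcal/mol. The class's own record, 477 steps computed alike: a median move of +14.2 kcal/mol, eight of ten from +13.2 kcal/mol to +15.4 kcal/mol: this step lies inside that span. For a next step of this class computed alike: add the class's median to the barrier at B3LYP-D3(BJ)/def2-SVP and allow for 1.2 kcal/mol: so near the sum came to the barrier at ωB97M-V/def2-TZVP in eight of ten or more of these steps. On this step itself 18.0 kcal/mol with the median added gives 32.2 kcal/mol, 0.4 kcal/mol from the 32.6 kcal/mol at ωB97M-V/def2-TZVP: within that allowance.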